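Groups at the reacting atoms, read straight off `CC[CH:5]=[N+:2]=[N-:9].NC(=O)[CH:8]=[CH2:4]>>CC[C@@H:5]1[N:2]=[N:9][C@@H:8](C(N)=O)[CH2:4]1`: an ethyl group on C5, a primary amide group on C8, two hydrogens on C4.

The step drawn here, read from left to right, is a 1,3-dipolar cycloaddition of a diazo compound to an alkene.

The diazo compound is `CC[CH:5]=[N+:2]=[N-:9]`, diazopropane: a chain of C5, N2 and N9, with C5 also carrying one hydrogen beside the ethyl group. N2 bears the formal positive charge, N9 bears the formal negative charge, and N9 has no substituent. The alkene is `[CH2:4]=[CH:8]C(N)=O`, acrylamide: C4 is its methylene end, and C8 is the carbon joined to the carbonyl carbon of the amide group, with one hydrogen of its own. The amide nitrogen has two hydrogens. Neither the amide group nor the ethyl group has an atom among the labelled reacting atoms.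

The two ends of the diazo chain meet the two ends of the alkene. C5-C4 forms as a new carbon-carbon bond, and N9-C8 forms as a new carbon-nitrogen bond. C5-N2 drops to a single bond, and C4-C8 drops to a single bond. No hydrogen changes its atom between the two sides, and every atom of the two reactants stands in the product.

The product `CC[C@H:5]1[CH2:4][C@H:8](C(N)=O)[N:9]=[N:2]1` is a ring of five atoms, C5, N2, N9, C8 and C4, with N2 and N9 joined by a double bond and no formal charges left. C5 now bears the ethyl group and one hydrogen, C8 bears the amide group and one hydrogen, and C4 is a ring methylene between them. C5 and C8 are stereocentres as drawn.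

Electronic energies in the gas phase, barriers from the separated molecules; both levels on geometries from B3LYP-D3(BJ)/def2-SVP.

From M06-2X/def2-TZVP to ωB97M-V/def2-TZVP this step's barrier goes from 7.5 kcal/mol to 6.7 kcal/mol: by -0.8 kcal/mol.

Of its class 633 steps are computed alike: for them that move has a median of -1.5 kcal/mol, and eight of ten lie between -2.0 kcal/mol and -0.9 kcal/mol: this step lies over the upper end of that span.

In eight of ten or more of these steps the class's median, added to the barrier at M06-2X/def2-TZVP, gave the barrier at ωB97M-V/def2-TZVP to within 0.6 kcal/mol: on a next step of the class computed alike allow for that much.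

This step's own sum, 6.0 kcal/mol, misses its barrier at ωB97M-V/def2-TZVP by 0.7 kcal/mol: more than the allowance.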